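At the reactant end of the path, before any bond has started to change, there are two molecules: the carbene `[Cl:9][C:2][Cl:7]` and the alkyne `COC(=O)C[C:3]#[CH:1]`. The other end of the path holds one molecule, `COC(=O)C[C:3]1=[CH:1][C@@:2]1([Cl:9])[Cl:7]`. As drawn, from left to right, this step is an addition of a singlet carbene to an alkyne (a cyclopropene forms).

What does the carbene carbon carry? C2 is bonded to Cl7 and Cl9 and to nothing else. It bears no hydrogen and no carbon group.

What stands at the two alkyne carbons? C1 and C3 are joined by a triple bond, and the two ends of that bond differ. C1 is the end of the chain and bears one hydrogen. C3 bears a methylene group, and that methylene group is joined to the carbonyl carbon of a methyl ester. One methylene group thus stands between C3 and the ester group, and the ester group sits directly on neither alkyne carbon.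

Which bonds form? There are two new bonds, and both go to the carbene carbon. C2-C1 forms and C2-C3 forms, in the same step. Nothing is drawn as breaking, and every atom of both partners is present in the product.

What becomes of the triple bond? C1-C3 is drawn as a triple bond in the alkyne and as a double bond in the product. The two atoms stay bonded to each other, and each has C2 as a new neighbour.

What does the product look like around these atoms? It holds a three-membered ring. The ring atoms are C1, C2 and C3. C1 keeps its hydrogen, and C3 keeps the methylene group with the ester group behind it. C2 keeps both chlorine atoms and now has four neighbours: Cl7, Cl9, C1 and C3. The ester group is drawn the same on both sides of the reaction.

How far have C2-C1 and C2-C3 come at the saddle point of this path?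

Counted from the complex of the two partners, the energies are electronic, at B3LYP-D3(BJ)/def2-SVP in the gas phase; how far a bond has come is measured by the share made of its change in Wiberg bond order from end to end of the path. 1.3 kcal/mol up to the saddle point, -67.1 kcal/mol from end to end of the path. At the saddle point C2-C1 measures 2.24 Å (bond order 0.25) and C2-C3 measures 2.64 Å (bond order 0.20). On the mean the two forming bonds have come 19% of their way at the saddle point; the 45 steps of its class computed alike show a median of 26%, eight of ten between 18% and 31%: this step lies at the lower edge of that span. Halved at the median of their reaction energies, -66.8 kcal/mol, these steps show a median of 26% at the saddle points of the more downhill half and of 24% in the other half: in this class the two halves do not part clearly; this step is of the more downhill half. Three classes, computed alike and ordered by their median reaction energies, each with that median and, behind it, the median of how far the bonds have come at its saddle points: this step's class, 45 steps: -66.8 kcal/mol, 26%; a Wolff rearrangement, 90 steps: -23.2 kcal/mol, 40%; a [2+2] cycloreversion of a cyclobutanone to a ketene and an alkene, 32 steps: +22.7 kcal/mol, 52%. At the more reliable ωB97M-V/def2-TZVP the median reaction energy for the Wolff rearrangement would be about -33 kcal/mol in place of -23.2 kcal/mol.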